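In the pyridine `COc1cccc[n:6]1` the reacting atom is the ring nitrogen N6, and a methoxy group sits on the ring carbon next to it. In the peracid `C[C:2](=[O:9])[O:7][OH:5]` the reacting atom O5 carries H5 and is joined to O7. O7 is joined to C2, which also bears a methyl group and the carbonyl oxygen O9. The whole step reads `COc1cccc[n:6]1.C[C:2](=[O:9])[O:7][OH:5]>>COc1cccc[n+:6]1[O-:5].C[C:2]([OH:9])=[O:7]`. The step drawn here, read from left to right, is an oxidation of a pyridine at nitrogen to its N-oxide by a peracid. Two bonds form, N6-O5 and H5-O9, and two break, O5-H5 and O5-O7. On the right of the drawing, O5 stands on N6 as a formally negative oxygen beside a formally positive nitrogen. In the drawn acid, O7 is the carbonyl oxygen and O9 bears the former H5.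

From these structures the forecaster reasoned that the lone pair of N6 would attack O5 and push out the peroxide bond. The forecaster judged that the methoxy group would weaken N6 as a nucleophile through inductive withdrawal. A barrier a little above that of simple pyridines was therefore expected. The forecaster reasoned that H5 would remain largely on O5 at the transition state. H5 should complete its move to O9 only once O5 had become the oxide on nitrogen. O5-O7 should therefore break ahead of O5-H5. The forecaster pictured a transition state sitting about midway between reactant and product. The forecaster reasoned that oxygen transfer and proton relay would be staggered in time, and it expected a path in two stages through one saddle.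

What follows is electronic energy at B3LYP-D3(BJ)/def2-SVP in the gas phase wherever nothing else is named, with each barrier counted from the complex of the two partners. Bond orders are Wiberg bond orders in the IAO basis. The atoms to look at on the climb are N6, O5, O7, H5 and O9. At 1% of the stretch of the path in which the bonds change the electronic energy at B3LYP-D3(BJ)/def2-SVP in the gas phase is 16.3 kcal/mol above the complex of the two partners, with N6-O5 at 2.19 Å (bond order 0.10), H5-O9 at 1.77 Å (0.09), O5-H5 at 0.99 Å (0.74), O5-O7 at 1.51 Å (0.87).

Where does the transition state lie? The transition state lies at 46% of the stretch of the path in which the bonds change. The blind forecast that the transition state would be central does not hold: the four forming and breaking bonds have made 32% of their change in bond order at the transition state, on average: by that measure (under 40% early, over 60% late) it is early; where it lies on the way, in per cent of the stretch, is another measure.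

How high is that saddle? The calculation gives a barrier in electronic energy above the complex of the two partners at ωB97M-V/def2-TZVP//B3LYP-D3(BJ)/def2-SVP in the gas phase that comes to 34.1 kcal/mol. Beside it stands a barrier in electronic energy above the complex of the two partners at B3LYP-D3(BJ)/def2-SVP in the gas phase that comes to 27.3 kcal/mol. The blind forecast of 18.0 kcal/mol for the barrier in electronic energy above the complex of the two partners at B3LYP-D3(BJ)/def2-SVP in the gas phase came out 9.3 kcal/mol too low.

Do the bonds change together or one after the other? The blind forecast that O5-O7 would change before O5-H5 along the path holds: along the path O5-H5 lags behind O5-O7. The two bonds in that comparison can be placed on the stretch. O5-O7 is half changed at 41% of the stretch of the path in which the bonds change, and O5-H5 is half changed at 89% of that stretch. Next, the shape of the path: the blind forecast that the path would run in two stages does not hold: along the path the bonds change in one stage.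

Beyond the saddle, attention turns to O5-H5 and H5-O9. At 75% of the stretch of the path in which the bonds change the electronic energy at B3LYP-D3(BJ)/def2-SVP in the gas phase is 20.1 kcal/mol above the complex of the two partners, with N6-O5 at 1.54 Å (bond order 0.86), H5-O9 at 1.47 Å (0.28), O5-H5 at 1.09 Å (0.58), O5-O7 at 2.18 Å (0.12). The point at 75% of that stretch is not the path's end: its energy stands 42.2 kcal/mol above the minimum at the product end of the path. The step as a whole has a reaction energy of -22.1 kcal/mol in electronic energy between the minima at the two ends of the path at B3LYP-D3(BJ)/def2-SVP in the gas phase.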